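Which bonds change in `C1=[N:5][CH2:9][CH2:7]O1>>C(O[CH3:7])=[N+:5]=[CH-:9]`, and what barrier does this step have? C7-H9 has to be made; C9-H9 and C7-C9 have to be broken. In this step, as in every member of its class, a carbon-hydrogen bond forms, a carbon-carbon bond breaks, a carbon-hydrogen bond breaks and a carbon-nitrogen single bond becomes a double bond; the members are steps that start from one molecule, all from two public data sets and recomputed here. Of a structure only the changing bonds, and which of them have an atom in common, decide on membership; 10 non-hydrogen atoms is the largest member's size. The reactant is a five-membered ring of three carbons, one nitrogen and one oxygen. N5 is joined by a double bond to the one unlabelled carbon, which bears a hydrogen and the ring oxygen, and by a single bond to C9. C9 bears two hydrogens, H9 among them, and is joined to C7. C7 bears two hydrogens and the ring oxygen. At the saddle point three of the four named atoms, C7, C9 and H9, form a ring, and N5 lies outside it. The product is an open chain with no ring. C7 is now a methyl group on the oxygen, its third hydrogen being H9. C9 is a terminal carbon with one hydrogen and a formal negative charge. C9-N5 rises to a double bond, and N5 carries a formal positive charge between its two double bonds. The two barriers told here count from the minimum at the reactant end of the path; in this class one molecule passes through the saddle point; all at B3LYP-D3(BJ)/def2-SVP in the gas phase, the geometries and harmonic frequencies too. A barrier with zero-point energy is the electronic barrier plus the change in the energy that vibrations retain at absolute zero. With zero-point energy the barrier of this step reads 69.6 kcal/mol, in electronic energy 75.1 kcal/mol: they differ by the correction, -5.5 kcal/mol. -5.0 kcal/mol is the median correction over 89 of the class's steps, and -5.6 kcal/mol to -4.2 kcal/mol holds four in five of them; the step told here lies inside that range. With only the electronic barrier of a further step in hand: take off 5.0 kcal/mol, keep 0.8 kcal/mol as margin; at least four of five counted steps lay inside. For this step the median correction gives 70.1 kcal/mol, the computed barrier 69.6 kcal/mol: a gap of 0.5 kcal/mol, inside the margin. B3LYP-D3(BJ)/def2-SVP puts this step's electronic barrier too low: on the same geometries ωB97M-V/def2-TZVP gives 85.8 kcal/mol.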